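In `[H]/N=[C:9](/[O:7][C:4]#N)[O:3]C>>C[O:3][C:4]#N.N=[C:9]=[O:7]` one bond has to be made, O3-C4, and two have to be broken, O7-C4 and C9-O3. What is called its class here: steps of two public data sets, computed anew, whose bonds form, break and change in order between the same elements and in the same pattern as this one's.

The reactant, `[H]/N=[C:9](\[O:3]C)[O:7][C:4]#N`, is an open chain with no ring as drawn. Its centre is C9, which carries three heteroatoms: a nitrogen joined to it by a double bond, and O3 and O7, each joined to it by a single bond. The nitrogen on C9 bears one hydrogen. O3 bears a methyl group, and no bond of that group changes. O7 bears C4, the carbon of a cyano group, and the triple bond from C4 to its nitrogen is drawn as a triple bond on both sides of the arrow. The two oxygens thus share the carbon C9, and the cyano group stands on O7 alone. All three species are drawn with no formal charge, and one molecule of reactant gives two molecules of product. At the saddle point the reacting atoms O3, C4, O7 and C9 form a ring of four atoms.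

In methyl cyanate, `C[O:3][C:4]#N`, the new bond is O3-C4, and O3 now stands between the methyl group and the cyano carbon. In the other product, isocyanic acid, `N=[C:9]=[O:7]`, C9-O7 rises to a double bond. C9 now bears the nitrogen and O7, each by a double bond, the nitrogen keeps its hydrogen, and O7 bears nothing beyond C9.

Counted from the minimum at the reactant end of the path: electronic energies, gas phase, geometries from B3LYP-D3(BJ)/def2-SVP throughout. At B3LYP/def2-SVP this step's barrier is 58.1 kcal/mol, at B3LYP-D3(BJ)/def2-SVP 57.5 kcal/mol: a move by -0.6 kcal/mol. Of its class 112 steps are computed alike: for them that move has a median of -0.7 kcal/mol, and eight of ten lie between -1.5 kcal/mol and -0.1 kcal/mol: this step lies inside that span. For a next step of this class computed alike: add the class's median to the barrier at B3LYP/def2-SVP and allow for 0.8 kcal/mol: in eight of ten or more of these steps the sum lay that near the barrier at B3LYP-D3(BJ)/def2-SVP. For this step too the sum came within the allowance: 57.4 kcal/mol, 0.1 kcal/mol from its barrier at B3LYP-D3(BJ)/def2-SVP; taken as it is, the barrier at B3LYP/def2-SVP misses that at B3LYP-D3(BJ)/def2-SVP by 0.6 kcal/mol; this step is one of the 112 steps counted.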